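Notes to self: one nitrone, two alkenes, one group changed. The nitrone `c1ccc([N+:2](=[CH2:1])[O-:6])cc1` has a phenyl group on N2, and its two reacting ends are the methylene carbon C1 and the oxygen O6. One partner is `C1CC1[CH:8]=[CH2:4]`, with a cyclopropyl group on C8. The other is `O=C(C(F)(F)F)[CH:8]=[CH2:4]`, with a trifluoroacetyl group on that same atom. C4 is the bare methylene end in both alkenes. The cyclopropyl reaction as drawn is `c1ccc([N+:2](=[CH2:1])[O-:6])cc1.C1CC1[CH:8]=[CH2:4]>>c1ccc([N:2]2[CH2:1][CH2:4][C@H:8](C3CC3)[O:6]2)cc1`. C1-C4 forms and O6-C8 forms. C1-N2 and C4-C8 each drop to a single bond. The product ring has five atoms. The varied group therefore sits directly on an atom that takes a new bond, and nothing else differs between the two reactions.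

The forecaster reasoned that cyclopropyl would act as a weak donor and leave the alkene levels close to unchanged. It reasoned that the trifluoroacetyl group would be a powerful acceptor and would drain electron density from C4. The forecaster expected a low vacant alkene orbital and a strong interaction between the nitrone carbon and C4. It therefore expected the trifluoroacetyl alkene to have the lower barrier, and it guessed a figure for the gap.

To fix the convention, here the level is ωB97M-V/def2-TZVP//B3LYP-D3(BJ)/def2-SVP in the gas phase, energies are told in electronic energy and a barrier is measured from the separated molecules, save where something else is named. On the order of the two members, the blind forecast that the trifluoroacetyl member would have the lower barrier holds: the barrier in electronic energy above the separated molecules at ωB97M-V/def2-TZVP//B3LYP-D3(BJ)/def2-SVP in the gas phase for the cyclopropyl member, 8.6 kcal/mol, is higher than that for the trifluoroacetyl member, 1.8 kcal/mol. The blind forecast of 7.5 kcal/mol for the gap by which the trifluoroacetyl member would lie below the other, both barriers taken in electronic energy above the separated molecules at ωB97M-V/def2-TZVP//B3LYP-D3(BJ)/def2-SVP in the gas phase, came out 0.7 kcal/mol too large, which counts as a hit. With trifluoroacetyl on C8 in place of cyclopropyl, the barrier in electronic energy above the separated molecules at ωB97M-V/def2-TZVP//B3LYP-D3(BJ)/def2-SVP in the gas phase of the trifluoroacetyl member lies 6.8 kcal/mol below that of the cyclopropyl member. For comparison at the geometry's level, the barrier in electronic energy above the separated molecules at B3LYP-D3(BJ)/def2-SVP in the gas phase for the trifluoroacetyl member, -5.5 kcal/mol, is lower than that for the cyclopropyl member, 2.8 kcal/mol.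

Now to the transition states, where bond orders are Wiberg bond orders in the IAO basis and charges are IAO charges, at B3LYP-D3(BJ)/def2-SVP. The varied group stands on C8, and the bond to ask about is O6-C8. For the acyl partner, at the transition state of the trifluoroacetyl member, O6-C8 is less advanced than C1-C4. At the two ends of the carbon-oxygen bond, the charge on C8 at the transition state of the trifluoroacetyl member, -0.18 e, is more negative than that at the transition state of the cyclopropyl member, -0.07 e, and the charge on O6 at the transition state of the cyclopropyl member, -0.48 e, is more negative than that at the transition state of the trifluoroacetyl member, -0.42 e. As for how evenly the bonds change, the synchronicity at the transition state of the cyclopropyl member, 0.82, is larger than that at the transition state of the trifluoroacetyl member, 0.65. The transition state is early in both members, and the two members are about the same in the mean share of their change in bond order that the two forming bonds have made and the charge on C1, all at the transition state. For where the step ends, the reaction energy in electronic energy between the separate, relaxed molecules of the two sides at ωB97M-V/def2-TZVP//B3LYP-D3(BJ)/def2-SVP in the gas phase for the cyclopropyl member, -40.3 kcal/mol, is lower than that for the trifluoroacetyl member, -35.4 kcal/mol.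

That leaves the methylene end of the alkene, where C1-C4 forms. Here the charge on C4 at the transition state of the trifluoroacetyl member, -0.25 e, is more positive than that at the transition state of the cyclopropyl member, -0.31 e. Does the charge on C4 go along with the barrier here?

In this pair the lower barrier in electronic energy above the separated molecules at ωB97M-V/def2-TZVP//B3LYP-D3(BJ)/def2-SVP in the gas phase goes with the less negative charge on C4 at the transition state.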